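Let us start where the forecaster started, with nothing on the board but the two drawn molecules. The forecaster thought at once of a three-atom unit adding across an alkene in a single passage over one saddle point. It reasoned that both new bonds would be only partly made there.

Before we follow that reasoning, we fix names. On the board, partner A is `C[C:5]#[N+:8][O-:6]`, which bears C5, O6 and N8, and partner B is `[CH2:9]=[CH:3]SC`, which bears C3 and C9. The whole change reads `C[C:5]#[N+:8][O-:6].CS[CH:3]=[CH2:9]>>CS[C@@H:3]1[O:6][N:8]=[C:5](C)[CH2:9]1`. From the drawing alone we see what has to happen. C5-C9 forms, and O6-C3 forms. The product is a ring of five atoms that holds C3, O6, N8, C5 and C9. The methylthio group stays on C3 and the methyl group stays on C5. C5-N8 drops to a double bond and C9-C3 drops to a single bond.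

Now the reasoning toward the guesses. The forecaster reasoned that the sulfur lone pair would push up the occupied orbital of the alkene, so that the alkene should hand electrons to the other molecule with some ease. It expected the barrier to come out below that of a bare alkene for that reason. The forecaster argued that sulfur could support positive character on C3, so the carbon-carbon bond should be made ahead of the carbon-oxygen bond. From that it expected the carbon-carbon distance at the saddle point to be the shorter of the two, and the carbon-oxygen distance should be clearly longer. The methyl group on C5 was expected to change nothing of weight. Finally the forecaster reasoned that both forming bonds would still be long and that the reaction should release much energy, so the saddle point should lie early on the path.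

We turn to the calculation, and we begin with geometry. At the saddle point the reacting atoms form a ring of five atoms. For the carbon-carbon contact the optimised structure has a C5-C9 distance of 2.16 Å at the transition state, and the ring it is heading for has a C5-C9 distance of 1.51 Å at the product end of the path. The blind forecast of 2.18 Å for C5-C9 at the transition state is 0.02 Å longer than the calculated value and counts as a hit.

Next we look across the ring at the oxygen end. There we find an O6-C3 distance of 2.51 Å, against an O6-C3 distance of 1.43 Å at the product end of the path. On that second contact, the blind forecast of 2.45 Å for O6-C3 at the transition state is 0.06 Å shorter than the calculated value and counts as a hit.

How much bonding is there at these distances? A word on bookkeeping comes in here: the charges are IAO charges and the bond orders are of Wiberg's kind, in the IAO basis, at B3LYP-D3(BJ)/def2-SVP. With that settled, the bond order of C5-C9 at the transition state, 0.31, is larger than that of O6-C3, 0.17. Measured against the product, C5-C9 has covered 31% of the way to its product bond order at the transition state, and O6-C3 has covered 18% of the way to its product bond order. We can also write the mean on the board: on average the two forming bonds stand at 25% of their change in bond order. Where does that place the saddle point along the path? The blind forecast that the transition state would be early holds: the transition state is early.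

What does it cost to get there? We write our convention on the board: energies are given in electronic energy at ωB97M-V/def2-TZVP//B3LYP-D3(BJ)/def2-SVP in the gas phase, unless something else is named, and a barrier is counted from the separated molecules. We can split the climb between the two molecules. In that split, the 17.4 kcal/mol of electronic energy to distort partner A, the 3.5 kcal/mol of electronic energy to distort partner B and the electronic interaction energy of -14.3 kcal/mol between them add up to the barrier of 6.6 kcal/mol in electronic energy above the separated molecules at B3LYP-D3(BJ)/def2-SVP in the gas phase.

The other end of the path comes next, and the calculation gives a -50.6 kcal/mol reaction energy in electronic energy between the separate, relaxed molecules of the two sides at ωB97M-V/def2-TZVP//B3LYP-D3(BJ)/def2-SVP in the gas phase.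

That leaves the height of the saddle point itself, for which we write an 11.7 kcal/mol barrier in electronic energy above the separated molecules at ωB97M-V/def2-TZVP//B3LYP-D3(BJ)/def2-SVP in the gas phase. As to the height, the blind forecast of 11.5 kcal/mol for the barrier in electronic energy above the separated molecules at ωB97M-V/def2-TZVP//B3LYP-D3(BJ)/def2-SVP in the gas phase lies 0.2 kcal/mol under the calculated value and counts as a hit.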